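`O=[c:9]1[o:7][c:2](C2OCCO2)[n:8][n:5]1C1CC1`

The five-membered ring of the reactant runs C9, O7, C2, N8, N5 and back to C9. C9 is a carbonyl carbon with its exocyclic oxygen, and it stands between the two ring heteroatoms O7 and N5. C2 lies between O7 and N8 and carries a dioxolane ring, attached through the carbon bonded to both oxygens of that ring. N5 carries a cyclopropyl group, and N8, its neighbour in the ring, carries no substituent. The reaction as drawn is `O=[c:9]1[o:7][c:2](C2OCCO2)[n:8][n:5]1C1CC1>>O=[C:9]=[O:7].C1COC([C:2]#[N+:8][N-:5]C2CC2)O1`. Two ring bonds break, C2-O7 and N5-C9. That cuts the ring into two parts: C9 leaves with O7 and the carbonyl oxygen as carbon dioxide, and the other part keeps C2, N8 and N5 as an open chain, with the dioxolane ring on C2 and the cyclopropyl group on N5. In that chain C2 and N8 are joined by a triple bond, N8 bears a positive formal charge and N5 a negative one. The step drawn here, read from left to right, is a loss of carbon dioxide from a 1,3,4-oxadiazol-2(3H)-one to a nitrile imine.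

The path can now be followed from the reactant end towards the product end. Unless the sentence names something else, read every energy as electronic energy at B3LYP-D3(BJ)/def2-SVP in the gas phase and every barrier as measured from the minimum at the reactant end of the path. Bond orders are Wiberg bond orders in the IAO basis and charges are IAO charges. Where on the path does the transition state lie? The transition state comes at 51% of the stretch of the path in which the bonds change. How far have the bond changes come at that point? Judged by how far the bond changes have come at the transition state, 68% on average (under 40% early, over 60% late), the transition state is late; the per cent of the stretch says where it lies on the way, which is another measure. How high does the transition state stand? The calculation gives a 54.6 kcal/mol barrier above the minimum at the reactant end of the path, in electronic energy at B3LYP-D3(BJ)/def2-SVP in the gas phase. Beside it stands a 61.2 kcal/mol barrier above the minimum at the reactant end of the path, in electronic energy at ωB97M-V/def2-TZVP//B3LYP-D3(BJ)/def2-SVP in the gas phase.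

The bonds to watch along the way are C2-O7 and N5-C9. The point at 50% of the stretch of the path in which the bonds change has an electronic energy at B3LYP-D3(BJ)/def2-SVP in the gas phase of 54.7 kcal/mol above the minimum at the reactant end of the path, with 2.44 Å for C2-O7 (bond order 0.14), 1.66 Å for N5-C9 (0.62). Do these two bonds change at the same moment, or one after the other? Along the path C2-O7 changes before N5-C9. At which place in the stretch is each of them half changed? C2-O7 is half changed at 26% of the stretch of the path in which the bonds change, and N5-C9 is half changed at 53% of that stretch. Along the path the bonds change in one stage. The pair C2-O7 and N5-C9 comes under view once more towards the close of the stretch. The point at 99% of the stretch of the path in which the bonds change has an electronic energy at B3LYP-D3(BJ)/def2-SVP in the gas phase of 47.5 kcal/mol above the minimum at the reactant end of the path, with 3.01 Å for C2-O7 (bond order 0.01), 2.24 Å for N5-C9 (0.13). From the point at 99% of that stretch the energy has 8.2 kcal/mol yet to fall to the minimum at the product end of the path. The calculation puts the whole step at a reaction energy of 39.3 kcal/mol between the minima at the two ends of the path, in electronic energy at B3LYP-D3(BJ)/def2-SVP in the gas phase.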